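`CC[C:3](C)=[N+:7]=[N-:5].COC(=O)OC[C:2]#[CH:6]`

Five atoms make up the ring in which the bonds change: C3, N7, N5, C2 and C6. Take none of them on trust; read each one off the structures. The reaction as drawn is `CC[C:3](C)=[N+:7]=[N-:5].COC(=O)OC[C:2]#[CH:6]>>CC[C@:3]1(C)[N:7]=[N:5][C:2](COC(=O)OC)=[CH:6]1`.

On the left, C3 is the carbon of the first reactant, and it bears a methyl group and an ethyl group. N7 stands next to C3 with a formal positive charge, and N5 stands at the terminus with a formal negative charge. The other reactant is `[CH:6]#[C:2]COC(=O)OC`. Its terminal carbon C6 carries a hydrogen, and C2 carries the methylene group that links the alkyne to the methyl carbonate. On the right, C3 holds four single bonds, to the methyl group, the ethyl group, N7 and C6, and N5 is joined to C2.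

Which bonds have to form? Two of them: C3-C6 and N5-C2. As drawn, C3-N7 drops to a single bond, and C6-C2 goes from a triple bond to a double bond.

The step drawn here, read from left to right, is a 1,3-dipolar cycloaddition of a diazo compound to an alkyne.

A name settles nothing about this particular pair of molecules, and a sceptic wants to see the atoms. Three matters stay open: how far apart the reacting atoms stand, where the transition state lies and how high it stands, and what the step is worth in energy. The terms of the check come next. Here the level is B3LYP-D3(BJ)/def2-SVP in the gas phase, energies are told in electronic energy and a barrier is measured from the complex of the two partners, save where something else is named. Bond orders are Wiberg bond orders in the IAO basis and charges are IAO charges.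

What distance separates C3 from C6, and N5 from C2, at the opening point of the stretch? 2% of the way along the stretch of the path in which the bonds change, the electronic energy at B3LYP-D3(BJ)/def2-SVP in the gas phase lies 8.0 kcal/mol above the complex of the two partners; C3-C6 measures 2.59 Å (bond order 0.07), N5-C2 measures 2.69 Å (0.05).

Where, then, does the transition state lie? The transition state lies at 29% of the stretch of the path in which the bonds change.

How high does it stand, and what does a second level make of it? The calculation returns a barrier that comes to 13.3 kcal/mol above the complex of the two partners, in electronic energy at B3LYP-D3(BJ)/def2-SVP in the gas phase. Beside it stands a barrier that comes to 13.7 kcal/mol above the complex of the two partners, in electronic energy at ωB97M-V/def2-TZVP//B3LYP-D3(BJ)/def2-SVP in the gas phase.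

How far have the two forming bonds come at that saddle point? At the transition state the two forming bonds stand, on average, at 24% of their change in bond order; under 40% counts as early and over 60% as late, so it is early; the per cent of the stretch measures something else, the place on the way. The path runs in one stage.

The same two pairs of atoms deserve a second test. What do C3-C6 and N5-C2 measure near the far edge of the stretch? 98% of the way along the stretch of the path in which the bonds change, the electronic energy at B3LYP-D3(BJ)/def2-SVP in the gas phase lies 38.9 kcal/mol below the complex of the two partners; C3-C6 measures 1.54 Å (bond order 0.98), N5-C2 measures 1.57 Å (0.97). From the point at 98% of that stretch the energy has 12.7 kcal/mol yet to fall to the minimum at the product end of the path. The step as a whole shows a reaction energy that comes to -51.6 kcal/mol between the minima at the two ends of the path, in electronic energy at B3LYP-D3(BJ)/def2-SVP in the gas phase.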